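What could the forecaster see, and what could it not? It had the two structures, the bonds that change, the level and the medium; it had no number of the calculation. Partner A is `O=[C:3]=[CH:5]Cl`, which bears C3 and C5, and partner B is `CC(C)(C)C[CH:7]=[O:9]`, which bears C7 and O9. In partner A, C5 carries a chlorine and is doubly bonded to C3, and C3 is doubly bonded to an oxygen. In partner B, C7 is doubly bonded to O9 and carries a neopentyl group. Two bonds form, C5-C7 and C3-O9, while C5-C3 and C7-O9 drop to single bonds. The product, as drawn, holds a four-membered ring.

What has to be settled from these drawings alone? The forecaster reasoned that C3 would be strongly electrophilic and that O9 would offer a nucleophilic lone pair. It expected the attack of O9 on C3 to be the main event, with C5-C7 forming much later. The forecaster pictured positive charge gathering on C7 and negative charge spreading onto C5. It thought the chlorine on C5 should help carry that negative charge. It argued that the neopentyl group should help the positive end.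

And how high should the climb be? The forecaster assumed that O9 would be only a moderate nucleophile, and it reasoned that the separated charges would have to form largely on their own. From these points the forecaster inferred a single figure for the barrier.

What should the saddle point look like? The forecaster expected C3-O9 to be advanced but incomplete, and it expected C5-C7 to stay very long. It guessed a figure for each of the two lengths. The forecaster judged the transition state to be early, since one bond would have only partly formed and the other would have scarcely started. It reasoned that the two fragments would have only begun to distort toward the ring.

Each of these claims now needs a number, and each number needs a convention: the level is ωB97M-V/def2-TZVP//B3LYP-D3(BJ)/def2-SVP in the gas phase and the energies are given in free energy (harmonic, 1 M), unless something else is named; a barrier is counted from the complex of the two partners. Does the path stop anywhere on its way? The path has a single stage, and the saddle point on it has a single imaginary frequency of 386i cm-1.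

How high, then, is the climb? The calculation gives a barrier in free energy (harmonic, 1 M) above the complex of the two partners at ωB97M-V/def2-TZVP//B3LYP-D3(BJ)/def2-SVP in the gas phase that comes to 26.6 kcal/mol. The blind forecast of 25.0 kcal/mol for the barrier in free energy (harmonic, 1 M) above the complex of the two partners at ωB97M-V/def2-TZVP//B3LYP-D3(BJ)/def2-SVP in the gas phase came out 1.6 kcal/mol too low, which counts as a hit. The same path carries a reaction energy of -25.3 kcal/mol in free energy (harmonic, 1 M) between the minima at the two ends of the path at ωB97M-V/def2-TZVP//B3LYP-D3(BJ)/def2-SVP in the gas phase.

The geometry comes next, one bond at a time. The optimised saddle point has a C5-C7 distance of 2.40 Å at the transition state. The forecast of 2.60 Å for C5-C7 came out 0.20 Å too long. The other forming bond stands in that structure with a C3-O9 distance of 1.75 Å. The forecast of 1.90 Å for C3-O9 came out 0.15 Å too long, which counts as a hit. How long are the same two bonds in the ring? The far end of the path supplies a C5-C7 distance of 1.55 Å at the product end of the path and a C3-O9 distance of 1.36 Å.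

Lengths alone leave open how much bonding is present, and any further figure needs a definition: the bond orders are of Wiberg's kind, in the IAO basis and the charges are IAO charges, at B3LYP-D3(BJ)/def2-SVP. Which pairing of frontier orbitals deserves attention? The gap from the HOMO of partner B to the LUMO of partner A at B3LYP-D3(BJ)/def2-SVP, 4.7 eV, is smaller than the gap from the HOMO of partner A to the LUMO of partner B at B3LYP-D3(BJ)/def2-SVP, 5.7 eV. Where does charge go between the partners? Partner A has taken up 0.07 e of charge at the transition state, and partner B has given up 0.07 e of charge at the transition state.

How much bonding has appeared between the partners? The saddle point carries a C5-C7 bond order of 0.25 at the transition state and a C3-O9 bond order of 0.46. The two bonds that each partner brought along stand at a C5-C3 bond order of 1.37 and a C7-O9 bond order of 1.42. What does the motion across the saddle point consist of? C5-C7 makes up 22% of the stretching of the two forming bonds in the imaginary mode, and C3-O9 makes up 78% of the stretching of the two forming bonds in the imaginary mode. The balance between the two forming bonds is given by a synchronicity of 0.76 at the transition state. How far has each of them come? C5-C7 has made 26% of its change in bond order at the transition state, and C3-O9 has made 42% of its change in bond order. The two forming bonds have made 34% of their change in bond order on average. On the place of the saddle point along the path, the blind forecast that the transition state would be early holds: this is an early transition state.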